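Start with what hangs on the reacting atoms in `C=[N:6][C:2](=C)[N:1]=[C:5](N)N`. C2 carries a terminal methylene group through a double bond and is singly bonded to two nitrogens, N6 and N1. N6 is itself the nitrogen of a small imine, doubly bonded to a methylene carbon of its own. N1 bridges C2 and C5 and is drawn with a double bond to C5. C5 bears two amino groups. In the product `C=[N:6][C:5](N)(N)[N:1]=[C:2]=C` the imine nitrogen has moved across the bridge. C5-N6 forms. C2-N6 breaks. C5-N1 drops to a single bond, and C2-N1 rises to a double bond, so that C2 ends up doubly bonded on both sides while C5 carries four single bonds, all of them to nitrogen. The reacting atoms C2, N1, C5 and N6 form a ring of four atoms at the transition state.

What would one make of this from the drawings alone? The forecaster reasoned that the lone pair on N6 could reach the polarised carbon C5 directly. It reasoned that C5-N6 would therefore start forming first, and that C2-N6 would give way only afterwards. The forecaster pictured a path that would pass its one transition state in two recognisable stages. The forecaster judged the product to be unfavourable in energy, and it expected the transition state to come late for that reason. The forecaster thought the nitrogen lone pairs would ease the cost of the four-membered arrangement, and it guessed a barrier on that reasoning.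

Now the path itself, walked from the reactant end. Two conventions come in here: energies are given in electronic energy at B3LYP-D3(BJ)/def2-SVP in the gas phase, unless something else is named, and a barrier is counted from the minimum at the reactant end of the path, and by bond order is meant the Wiberg bond order in the IAO basis. The thing to look at near the start is the distance from N6 to each of its two carbon partners: 1% into the stretch of the path in which the bonds change, the electronic energy at B3LYP-D3(BJ)/def2-SVP in the gas phase stands at 38.1 kcal/mol above the minimum at the reactant end of the path; C5-N6 is 2.15 Å long (bond order 0.09), C2-N6 is 1.43 Å long (1.02).

Next, where is the top, and how do the same two bonds stand there? At the summit of the path the ring atoms stand like this: 65% into that stretch the energy stands at 70.0 kcal/mol; C5-N6 is 1.62 Å long (bond order 0.73), C2-N6 is 1.80 Å long (0.52). The climb comes out as a 70.0 kcal/mol barrier in electronic energy above the minimum at the reactant end of the path at B3LYP-D3(BJ)/def2-SVP in the gas phase. On the same geometry a second method yields a 67.1 kcal/mol barrier in electronic energy above the minimum at the reactant end of the path at ωB97M-V/def2-TZVP//B3LYP-D3(BJ)/def2-SVP in the gas phase.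

As for the height, the blind forecast of 38.0 kcal/mol for the barrier in electronic energy above the minimum at the reactant end of the path at B3LYP-D3(BJ)/def2-SVP in the gas phase came out 32.0 kcal/mol too low. The sequence of the two bonds at N6: the blind forecast that C5-N6 would change before C2-N6 along the path holds: along the path C2-N6 lags behind C5-N6. On where the summit sits, the forecast that the transition state would be late holds: judged by how far the bond changes have come, the transition state is late. The forecast that the path would run in two stages does not hold: the path has a single stage.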